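Notes on one step, for later. The forecaster had the structures, the bonds that change, the level, the medium and the question in front of it. It had no number from the calculation: no energy, no length, no orbital, no charge.

The step as drawn is `O=C1CC[N+:6](=[CH2:1])[N-:4]1.COC(=O)[CH:3]=[CH2:9]>>COC(=O)[C@@H:3]1[CH2:1][N:6]2CCC(=O)[N:4]2[CH2:9]1`.

As drawn, from left to right, this step is a 1,3-dipolar cycloaddition of an azomethine imine to an alkene.

Partner A is `[CH2:1]=[N+:6]1CCC(=O)[N-:4]1`, which bears C1, N4 and N6, and partner B is `[CH2:9]=[CH:3]C(=O)OC`, which bears C3 and C9.

Reading the drawing: partner A is a five-membered ring with two nitrogens, two methylene carbons and a carbonyl carbon. The carbonyl carbon is bonded to N4, which carries the formal minus charge. N6 carries the formal plus charge and a double bond out of the ring to the methylene carbon C1. In partner B, C9 is the bare methylene end of the alkene, and C3 bears the methoxycarbonyl group. Across the two partners, C1-C3 forms and N4-C9 forms. C1-N6 drops to a single bond, and C3-C9 drops to a single bond. The product as drawn has two five-membered rings sharing the nitrogen-nitrogen bond.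

The forecaster reasoned that a nucleophilic dipole was meeting an electron-poor alkene. It expected the strongest interaction between the anionic N4 and C9. The forecaster pictured C9 as the natural point of conjugate attack. C1-C3 should be the longer contact at the saddle point, since C3 would carry the ester group and be less electrophilic. The forecaster judged that the methylene end, the charge on nitrogen and the activated alkene would fix the height of the barrier, but it mistook that charge for a localized one: the minus charge on N4 is delocalized into the adjacent carbonyl group and along the dipole. The forecaster reasoned that trading pi bonds for sigma bonds would make the step strongly exothermic, and that the transition state should therefore be early.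

Now the calculation. The path has a single stage, and its saddle point carries a single imaginary frequency of 384i cm-1. Of the stretching of the two forming bonds in the imaginary mode, C1-C3 makes up 58%, and of the stretching of the two forming bonds in the imaginary mode, N4-C9 makes up 42%.

Energies next, with one convention for these notes: unless the sentence names something else, read every energy as electronic energy at ωB97M-V/def2-TZVP on geometries from B3LYP-D3(BJ)/def2-SVP in the gas phase and every barrier as measured from the separated molecules.

The climb comes out as a 3.1 kcal/mol barrier in electronic energy above the separated molecules at ωB97M-V/def2-TZVP//B3LYP-D3(BJ)/def2-SVP in the gas phase.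

The blind forecast of 12.0 kcal/mol for the barrier in electronic energy above the separated molecules at ωB97M-V/def2-TZVP//B3LYP-D3(BJ)/def2-SVP in the gas phase was 8.9 kcal/mol too high.

The far side of the step stands at a reaction energy of -44.6 kcal/mol in electronic energy between the separate, relaxed molecules of the two sides at ωB97M-V/def2-TZVP//B3LYP-D3(BJ)/def2-SVP in the gas phase.

Then the price of getting each partner into shape. Partner A pays an electronic distortion energy of partner A of 11.8 kcal/mol at B3LYP-D3(BJ)/def2-SVP in the gas phase. Partner B pays an electronic distortion energy of partner B of 9.5 kcal/mol at B3LYP-D3(BJ)/def2-SVP in the gas phase. Against those two stands an electronic interaction energy of -22.9 kcal/mol between the two distorted partners at the transition state at B3LYP-D3(BJ)/def2-SVP in the gas phase.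

The frontier orbitals start from the HOMO of partner A at -6.2 eV at B3LYP-D3(BJ)/def2-SVP and the LUMO of partner B at -1.4 eV at B3LYP-D3(BJ)/def2-SVP. The gap from the HOMO of partner A to the LUMO of partner B at B3LYP-D3(BJ)/def2-SVP, 4.8 eV, is smaller than the gap from the HOMO of partner B to the LUMO of partner A at B3LYP-D3(BJ)/def2-SVP, 5.9 eV.

Which way does charge move between the partners? A definition for what comes next: by bond order is meant the Wiberg bond order in the IAO basis, by charge the IAO charge, at B3LYP-D3(BJ)/def2-SVP. Partner A has given up 0.11 e of charge at the transition state, and partner B has taken up 0.11 e of charge at the transition state.

Now the geometry at the saddle point, one contact at a time. The optimised structure has C1-C3 at 2.26 Å at the transition state.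

The forecast of 2.45 Å for C1-C3 was 0.19 Å too long.

Across the new ring from that contact sits N4-C9 at 2.03 Å.

The forecast of 2.18 Å for N4-C9 was 0.15 Å too long, which counts as a hit.

For scale, the finished bonds stand at C1-C3 at 1.54 Å at the product end of the path and N4-C9 at 1.44 Å.

Last question: how far have the bonds come? The forming contacts show a bond order of 0.33 for C1-C3 at the transition state and a bond order of 0.43 for N4-C9. The old double bonds stand at a bond order of 1.41 for C1-N6 and a bond order of 1.42 for C3-C9. C1-C3 has made 32% of its change in bond order, and N4-C9 has made 42% of its change in bond order. On average the two forming bonds stand at 37% of their change in bond order. The saddle point also carries a synchronicity of 0.87 at the transition state.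

The blind forecast that the transition state would be early holds: the saddle point is early.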